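Every bond survives this step, and the molecule at the start and the molecule at the end are drawn alike: `C([CH2:5][O:7][C:1](=[O:2])[N:4]([CH:6]1CC1)[C@@H:3]1[C@H]2[C@H](CC2)N(C(=O)c2ccc(F)cc2)c2c1cccc2)(=O)O`. The stereocentres, the fused benzene and cyclobutane rings, the fluorobenzoyl group on the ring nitrogen and the acid chain all stay as they are. The moving part is the axis C1-N4. C1 bears the carbonyl oxygen O2 and the ester oxygen O7, from which C5 leads to a carboxylic acid, while N4 bears the ring carbon C3 and the cyclopropyl carbon C6. What happens here is a rotation about the carbon-nitrogen bond in a carbamate. The task is to estimate the cost of that turn from the drawing alone, and then to test the estimate. OrbMol v2 (a neural network potential) yielded both geometries and energies.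

The forecaster began from the overlap of the nitrogen lone pair with the carbonyl, which gave C1-N4 partial double-bond character, weaker than in an amide because O7 also donated into C1, and reasoned that rotation broke this overlap and let N4 pyramidalise at the saddle point. That set a baseline from a plain dialkyl carbamate. The congestion around C3, beside the fused cyclobutane and the aromatic ring, together with the cyclopropyl group at C6, was judged to strain the planar form, and twisting relieved part of it, which pulled the barrier down. The cyclopropyl carbon, slightly more electronegative, was thought to leave N4 donating a little less, again a mild reduction, while the acid-bearing C5 made O7 a poorer donor and pushed the other way. A contact from the acid hydroxyl to O2 in the planar minimum was weighed and set aside, since the exposed nitrogen lone pair could partly replace it at the saddle point. The forecaster therefore settled on a figure a little under the baseline, and expected the axis to stretch toward a single bond between a pyramidal nitrogen and a trigonal carbon.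

The calculation comes next, beginning with the energies. Barriers start from the starting form, as gas-phase electronic energy, save where noted. The computation shows a 15.6 kcal/mol barrier in electronic energy and a free energy barrier of 15.6 kcal/mol at 298 K (Grimme's treatment of low modes). The barrier belongs to one starting conformer. The forecast named a figure for the barrier, and the comparison follows. The guess of 14.0 kcal/mol for the barrier in electronic energy was 1.6 kcal/mol too low. End minus start is 0.7 kcal/mol in electronic energy, too little to call one the lower. In free energy at 298 K, end minus start is 0.5 kcal/mol. The potential approximates ωB97M-V/def2-TZVPD.

The motion itself can be followed through the groups on N4. At the outset C3 stands on the side of O2, and at the finish C6 does. The torsion O2-C1-N4-C6 moves from about 175° at the outset to 76° at the top and to about -5° at the finish. The torsion O2-C1-N4-C3 is about 15° at the outset, -69° at the top and about -160° at the finish. At the top both groups on N4 lean toward O2, one on each face of the carbonyl plane. The forecast's other claim concerned the axis, and the lengths along the path test it. At the outset C1-N4 is 1.37 Å, at the top 1.41 Å, at the finish 1.37 Å. The guess for the axis at the saddle point, 1.44 Å, came out 0.03 Å too long. The nitrogen and the carbonyl carbon remain to be read. At the outset the sum of the three bond angles at N4 is 356°, at the top about 350°, at the finish 355°. C1-O2 moves from 1.21 Å at the outset to 1.20 Å at the top and to 1.21 Å at the finish. The departure from flat about O7-C1 keeps the value about 0° from start to end. A boundary of the search remains to be stated. Just one of the two paths over the top was followed.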